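Which bonds have to be made and which broken, named by atom label, in `COC[C:5]#[N+:2][S-:9].COC(=O)[C:6]#[N:4]>>COC[c:5]1[n:2][s:9][c:6](C(=O)OC)[n:4]1`?

The step drawn here, read from left to right, is a 1,3-dipolar cycloaddition of a nitrile sulfide to a cyano group.

Two bonds are new on the product side: C5-N4 and S9-C6. No pair of atoms bonded on the left stands apart on the right, and the drawing has no bond that breaks outright. C5-N2 and N4-C6 are triple bonds on the left. On the right each is a ring bond, a double bond when the ring is drawn with alternating bonds.

What are the two molecules on the left? `COC[C:5]#[N+:2][S-:9]` is the nitrile sulfide: C5 is joined to N2, and N2 to S9 at the end of the chain, with a positive formal charge on N2 and a negative one on S9. `COC(=O)[C:6]#[N:4]` is a methyl ester whose carbonyl carbon is bonded to the cyano group, made up of C6 and N4.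

What stands on the right? `COC[c:5]1[n:2][s:9][c:6](C(=O)OC)[n:4]1` is a single molecule with no formal charges, built on a five-membered ring that runs C5, N2, S9, C6, N4 and back to C5.

What sits at the reacting atoms? C5 carries a methylene group bearing a methoxy group, and C6 carries the ester group through its carbonyl carbon. S9 and N4 carry no substituent.

Electronic energies in the gas phase are used throughout; the two levels differ in how the energy is computed, not in the structures: the geometries are those of B3LYP-D3(BJ)/def2-SVP; by reaction energy is meant the difference between the separate, relaxed molecules of the two sides. For this step the calculation gives a reaction energy of -52.2 kcal/mol at B3LYP/def2-SVP and of -58.5 kcal/mol at B3LYP-D3(BJ)/def2-SVP; the shift is -6.3 kcal/mol. Among the 68 steps counted for this class, the median shift is -7.0 kcal/mol, with eight of ten between -7.9 kcal/mol and -5.9 kcal/mol; not among those counted, this step lies inside that span. With a further step of this class in hand, take 7.0 kcal/mol off its reaction energy at B3LYP/def2-SVP to estimate the one at B3LYP-D3(BJ)/def2-SVP, usually to within 1.1 kcal/mol, that span's farthest reach from its median; such a margin covers the move from one level to the other and says nothing of the error left at the second. For this step the rule yields -52.2 kcal/mol less 7.0 kcal/mol, that is -59.2 kcal/mol, against -58.5 kcal/mol at B3LYP-D3(BJ)/def2-SVP, 0.7 kcal/mol away, inside the margin; if the 7.0 kcal/mol is left out, the gap comes to 6.3 kcal/mol.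

How often such an estimate holds was counted on some computed cases of the class; for further cases it may hold less often.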